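Student: How high is the barrier for splitting this five-membered ring, and what does the transition state look like?

Let us begin with what the forecaster could see, and what not. It had the drawn structures, the list of bonds that change, the method and the medium. It had no energy, no length and no bond order from the calculation. The reactant is `C[Se][C@@H:1]1[O:3][O:9][O:6][CH2:5]1`, a five-membered ring of two carbons and three oxygens in a row, with a methylseleno group on C1. The products are `[O:6]=[CH2:5]` and `C[Se]/[CH:1]=[O+:3]\[O-:9]`. Reading the drawings, C1-C5 breaks and O9-O6 breaks, and the ring falls into two pieces. C5 and O6 leave as one fragment. C1, O3 and O9 stay in the other fragment, which keeps the selenium and is drawn with a positive formal charge on O3 and a negative one on O9.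

From this the forecaster reasoned toward a barrier. It thought that the oxygen-oxygen bond of the ring would be weak and would give way easily. The forecaster argued that a lone pair on selenium could donate into the growing carbon-oxygen double bond at C1, and that this should stabilise the fragment that carries the selenium. It expected positive charge to build on C1 as the carbon-carbon bond opens, and it expected selenium to take up part of that charge. The forecaster concluded that the barrier should lie below the one it would assign to a ring lacking the substituent.

For the geometry, the forecaster pictured both breaking bonds as stretched to a like degree at the saddle point. It expected the carbon-carbon distance to be the greater of the two in absolute length, since that bond would start out longer. The forecaster judged that the reaction should give out or take up hardly any energy, and it inferred that the saddle point should lie in the middle of the path.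

Now to the calculation, starting with the geometry. In the optimised ring we find C1-C5 measuring 1.56 Å at the reactant end of the path and O9-O6 measuring 1.43 Å. At the saddle point the carbon-carbon bond appears as C1-C5 measuring 1.85 Å at the transition state. On that distance, the forecast of 2.10 Å for C1-C5 came out 0.25 Å too long. The oxygen-oxygen bond is next, and the computed structure has O9-O6 measuring 2.07 Å. The forecast of 2.02 Å for O9-O6 came out 0.05 Å too short, which counts as a hit. The guess that the carbon-carbon distance would be the greater of the two did not hold.

Lengths alone leave open how much bonding remains, and for that we turn to bond orders. A word on terms: by bond order is meant the Wiberg bond order in the IAO basis, by charge the IAO charge, at B3LYP-D3(BJ)/def2-SVP. The saddle point shows C1-C5 with a bond order of 0.56 at the transition state and O9-O6 with a bond order of 0.37. Counted as progress, C1-C5 stands at 42% of its change in bond order, while O9-O6 stands at 65% of its change in bond order. By both length and bond order, the breaking bonds are less evenly stretched than the forecaster pictured, with O9-O6 further along. The two bonds that stay in the fragments are C1-O3 with a bond order of 1.14 and O6-C5 with a bond order of 1.45. Averaged over the pair, the two breaking bonds have made 53% of their change in bond order on average. As for where the saddle point lies on the path, the blind forecast that the transition state would be central holds: the transition state is central.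

That leaves your question about the height. One convention applies to the energies: unless something else is named, an energy here is an electronic energy at ωB97M-V/def2-TZVP on geometries from B3LYP-D3(BJ)/def2-SVP in the gas phase, and a barrier is counted from the reactant at its lowest located minimum. For the two sides of the equation the computation yields a -0.1 kcal/mol reaction energy in electronic energy between the separate, relaxed molecules of the two sides at ωB97M-V/def2-TZVP//B3LYP-D3(BJ)/def2-SVP in the gas phase. The climb to the saddle point comes out as a 28.7 kcal/mol barrier in electronic energy above the reactant at its lowest located minimum at ωB97M-V/def2-TZVP//B3LYP-D3(BJ)/def2-SVP in the gas phase. Set against this number, the blind forecast of 14.0 kcal/mol for the barrier in electronic energy above the reactant at its lowest located minimum at ωB97M-V/def2-TZVP//B3LYP-D3(BJ)/def2-SVP in the gas phase came out 14.7 kcal/mol too low. ωB97M-V/def2-TZVP puts the barriers of this class too high, and here B3LYP-D3(BJ)/def2-SVP happens to be the better guide: in the gas phase it gives this step an electronic barrier of 19.2 kcal/mol above the reactant at its lowest located minimum.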